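A: Take `CS[C:7](=[S:9])[O:3][C@H:5](C#N)[CH2:2]C(F)(F)F>>CS[C:7]([SH:9])=[O:3].N#C/[CH:5]=[CH:2]\C(F)(F)F`. H2-S9 has to form, while H2-C2 and C5-O3 have to break.

B: And the bonds between the heavy atoms that stay joined?

A: As drawn, C2-C5 rises to a double bond and O3-C7 rises to a double bond, while C7-S9 drops to a single bond. The cyano group stays on C5 and the trifluoromethyl group stays on C2.

B: What comes out at the end?

A: Two molecules: `CS[C:7](=[O:3])[SH:9]`, which carries the former H2 on S9, and the alkene `N#C/C=C\C(F)(F)F`.

B: One step, then, with S9 taking its hydrogen from C2. What do we call it?

A: The step drawn here, read from left to right, is a Chugaev elimination.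

B: Which atoms make up the ring at the saddle point?

A: The reacting atoms form a ring of six atoms there: H2, C2, C5, O3, C7 and S9. The saddle point and the minima on both sides were optimised at B3LYP-D3(BJ)/def2-SVP, in gas phase. Every other level in this discussion is a single point on those structures.

B: Two questions, then. How high is the barrier at each level, and what reaction energy comes with it?

A: What follows is electronic energy at B3LYP-D3(BJ)/def2-SVP in the gas phase, with each barrier counted from the reactant at its lowest located minimum, wherever nothing else is named. The calculation finds a barrier that comes to 37.9 kcal/mol above the reactant at its lowest located minimum, in electronic energy at B3LYP-D3(BJ)/def2-SVP in the gas phase. Beside it stands a reaction energy of 13.7 kcal/mol between the separate, relaxed molecules of the two sides, in electronic energy at B3LYP-D3(BJ)/def2-SVP in the gas phase.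

B: Now another functional on the same basis set, please.

A: That level brings a barrier that comes to 40.9 kcal/mol above the reactant at its lowest located minimum, in electronic energy at PBE0-D3(BJ)/def2-SVP//B3LYP-D3(BJ)/def2-SVP in the gas phase. Its counterpart for the whole step is a reaction energy of 17.6 kcal/mol between the separate, relaxed molecules of the two sides, in electronic energy at PBE0-D3(BJ)/def2-SVP//B3LYP-D3(BJ)/def2-SVP in the gas phase. From B3LYP-D3(BJ)/def2-SVP to PBE0-D3(BJ)/def2-SVP//B3LYP-D3(BJ)/def2-SVP the barrier, counted from the reactant at its lowest located minimum, rises by 3.0 kcal/mol; both barriers are in electronic energy in the gas phase.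

B: Same functional, other basis set?

A: Here we have a barrier that comes to 39.3 kcal/mol above the reactant at its lowest located minimum, in electronic energy at PBE0-D3(BJ)/def2-TZVP//B3LYP-D3(BJ)/def2-SVP in the gas phase. For the whole step there is a reaction energy of 12.0 kcal/mol between the separate, relaxed molecules of the two sides, in electronic energy at PBE0-D3(BJ)/def2-TZVP//B3LYP-D3(BJ)/def2-SVP in the gas phase. From B3LYP-D3(BJ)/def2-SVP to PBE0-D3(BJ)/def2-TZVP//B3LYP-D3(BJ)/def2-SVP the barrier, counted from the reactant at its lowest located minimum, rises by 1.4 kcal/mol; both barriers are in electronic energy in the gas phase.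

B: Which levels share that basis set?

A: Two further ones. The first yields a barrier that comes to 43.5 kcal/mol above the reactant at its lowest located minimum, in electronic energy at ωB97X-D/def2-TZVP//B3LYP-D3(BJ)/def2-SVP in the gas phase, and the step as a whole has a reaction energy of 9.2 kcal/mol between the separate, relaxed molecules of the two sides, in electronic energy at ωB97X-D/def2-TZVP//B3LYP-D3(BJ)/def2-SVP in the gas phase. From B3LYP-D3(BJ)/def2-SVP to ωB97X-D/def2-TZVP//B3LYP-D3(BJ)/def2-SVP the barrier, counted from the reactant at its lowest located minimum, rises by 5.6 kcal/mol; both barriers are in electronic energy in the gas phase.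

B: And the second of the pair?

A: The saddle point stands at a barrier that comes to 45.6 kcal/mol above the reactant at its lowest located minimum, in electronic energy at ωB97M-V/def2-TZVP//B3LYP-D3(BJ)/def2-SVP in the gas phase, with a reaction energy of 11.7 kcal/mol between the separate, relaxed molecules of the two sides, in electronic energy at ωB97M-V/def2-TZVP//B3LYP-D3(BJ)/def2-SVP in the gas phase. From B3LYP-D3(BJ)/def2-SVP to ωB97M-V/def2-TZVP//B3LYP-D3(BJ)/def2-SVP the barrier, counted from the reactant at its lowest located minimum, rises by 7.7 kcal/mol; both barriers are in electronic energy in the gas phase.

B: That leaves the one level with a basis set of its own. What does it give?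

A: There the calculation has a barrier that comes to 46.2 kcal/mol above the reactant at its lowest located minimum, in electronic energy at M06-2X/6-311+G(d,p)//B3LYP-D3(BJ)/def2-SVP in the gas phase. The step as a whole comes with a reaction energy of 13.9 kcal/mol between the separate, relaxed molecules of the two sides, in electronic energy at M06-2X/6-311+G(d,p)//B3LYP-D3(BJ)/def2-SVP in the gas phase. From B3LYP-D3(BJ)/def2-SVP to M06-2X/6-311+G(d,p)//B3LYP-D3(BJ)/def2-SVP the barrier, counted from the reactant at its lowest located minimum, rises by 8.3 kcal/mol; both barriers are in electronic energy in the gas phase.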